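The problem as set: `C[C@H]1N[C@H:7]1[CH2:6][CH:5]=[O:8]>>[O+:8]#[C-:5].C[C@H]1N[C:7]1=[CH2:6].[H][H]`. How high is the barrier above the reactant, and what kind of transition state is this in its position between the two sides?

Bond orders (Wiberg, IAO basis) and IAO charges are ours, at B3LYP-D3(BJ)/def2-SVP on the geometries of the data set of Grambow, Pattanaik and Green, as is any energy named at that level. The saddle point and the energies at B97-D3/def2-mSVP are that set's own: electronic energies in the gas phase, each side as the set optimised it, the molecules of a side together as one complex. The set checked that the motion of the imaginary mode fits the bonds that change, and it reports no path followed down from the saddle point.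

I read the structures. The reactant `C[C@H]1N[C@H:7]1[CH2:6][CH:5]=[O:8]` has an aldehyde carbon C5 that carries H5 and O8. C5 is bonded to the methylene carbon C6. C6 is bonded to C7, a carbon of the three-membered ring, and C7 carries H7. On the product side I find carbon monoxide, dihydrogen and `[CH2:6]=[C:7]1N[C@@H]1C`. I list the changes. C5-H5 breaks. C7-H7 breaks. C6-C5 breaks. H7-H5 forms. C7-C6 rises to a double bond. C5-O8 rises to a triple bond. The reacting atoms H7, C7, C6, C5 and H5 form a ring of five atoms at the transition state.

Now what one would expect from the structures alone. The forecaster reasoned that three bonds would have to be weakened while only the new bond between the hydrogens and a new pi bond would pay back, a mistaken tally, since C5-O8 also gains a pi bond. The forecaster thought the product with its exocyclic double bond on a small ring would be costly, so the barrier should be pushed up. The forecaster argued that both breaking bonds to hydrogen should be strongly stretched. It reasoned that C7-H7 should be stretched further than C5-H5.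

I turn to the energies. The calculation gives a barrier above the reactant that comes to 73.5 kcal/mol. On that height: the blind forecast of 82.0 kcal/mol for the barrier lies 8.5 kcal/mol over the calculated value. For the two sides I note a reaction energy that comes to 39.6 kcal/mol. The way back has a reverse barrier of 33.9 kcal/mol above the products' complex.

Next question: where does the saddle point stand? On average the four forming and breaking bonds stand at 65% of their change in bond order at the transition state. I commit: this is a late transition state.

Then the geometry. The optimised saddle point shows lengths of 0.86 Å for H7-H5 and 1.69 Å for C5-H5 and 1.63 Å for C7-H7 and 2.01 Å for C6-C5 at the transition state. The aldehyde bond to hydrogen: the forecast of 1.45 Å for C5-H5 is 0.24 Å shorter than the calculated value. The forecast of 1.58 Å for C7-H7 is 0.05 Å shorter than the calculated value and counts as a hit. I set the two bonds to hydrogen side by side: C7-H7 at the transition state, 1.63 Å, is shorter than C5-H5, 1.69 Å. The guess that C7-H7 would be stretched further than C5-H5 does not hold. In bond order, C5-H5 and C7-H7 are about equally far along at the transition state.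

Answer: a barrier of 73.5 kcal/mol above the reactant at B97-D3/def2-mSVP; a late transition state.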